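`C1CC1/[CH:2]=[CH:1]/[CH:8]=[CH2:7].N#C[C:3]#[CH:6]`

Two carbon-carbon bonds have to be made here, and none is drawn as breaking: C2 and C7, the two ends of the diene `C1CC1/[CH:2]=[CH:1]/[CH:8]=[CH2:7]`, must each join one of the carbons of the triple bond in `N#C[C:3]#[CH:6]`, C3 and C6. Let us put the substituents on the board as well. C2 carries the cyclopropyl ring, C3 carries the cyano group, C6 carries a hydrogen, and C7 is the methylene end of the diene. Reading along the chain, we meet C2, C1, C8 and C7, and the two inner atoms C1 and C8 join no new partner.

There are two ways to pair these four end atoms, and that is our fork. We write the ortho path out like this: `C1CC1/[CH:2]=[CH:1]/[CH:8]=[CH2:7].N#C[C:3]#[CH:6]>>N#C[C:3]1=[CH:6][CH2:7][CH:8]=[CH:1][C@@H:2]1C1CC1`. Here C7-C6 forms and C2-C3 forms. Walking round the ring of `N#C[C:3]1=[CH:6][CH2:7][CH:8]=[CH:1][C@@H:2]1C1CC1`, we go C3, C6, C7, C8, C1, C2, and we see the carbon with the cyclopropyl ring bonded directly to the carbon with the cyano group. Now the meta path: `C1CC1/[CH:2]=[CH:1]/[CH:8]=[CH2:7].N#C[C:3]#[CH:6]>>N#C[C:3]1=[CH:6][C@@H:2](C2CC2)[CH:1]=[CH:8][CH2:7]1`. Here C7-C3 forms and C2-C6 forms. The walk round `N#C[C:3]1=[CH:6][C@@H:2](C2CC2)[CH:1]=[CH:8][CH2:7]1` goes C3, C6, C2, C1, C8, C7, and C6 now stands between the two substituted carbons.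

The rest of the redrawing is shared. C7-C8 drops to a single bond, C1-C2 drops to a single bond, and C8-C1 rises to a double bond. The triple bond between C3 and C6 ends up as a double bond in the ring. Each product is a six-membered ring with two double bonds, and at each transition state the reacting atoms form a ring of six atoms.

So we have some questions to write down. How far has each new bond come at each transition state? How high is each barrier? And in what way do the two transition states differ?

We need a measure for the progress of a bond, and by bond order is meant the Wiberg bond order in the IAO basis, at B3LYP-D3(BJ)/def2-SVP. Let us take the ortho path. At its saddle point, C7-C6 has made 39% of its change in bond order at the ortho transition state, and C2-C3 has made 15% of its change in bond order. For this pair, the two forming bonds have made 27% of their change in bond order on average. We move the pen across to the meta path. In the calculation, C7-C3 has made 23% of its change in bond order at the meta transition state, and C2-C6 has made 33% of its change in bond order. For this pair, the two forming bonds have made 28% of their change in bond order on average.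

Now for the heights. What follows is electronic energy at ωB97M-V/def2-TZVP on geometries from B3LYP-D3(BJ)/def2-SVP in the gas phase, with each barrier counted from the separated molecules, wherever nothing else is named. We set the two saddle points side by side, and the calculation finds that the barrier in electronic energy above the separated molecules at ωB97M-V/def2-TZVP//B3LYP-D3(BJ)/def2-SVP in the gas phase on the meta path, 18.4 kcal/mol, and that on the ortho path, 18.2 kcal/mol, are about the same. Written as a gap, the barrier in electronic energy above the separated molecules at ωB97M-V/def2-TZVP//B3LYP-D3(BJ)/def2-SVP in the gas phase of the ortho path and that of the meta path lie 0.2 kcal/mol apart, which counts as about the same. For our fork, the ortho path and the meta path lie too close to name a winner.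

What sets the two transition states apart, then? Let us take it one question at a time. How much bond making has happened at each of them? The mean share of their change in bond order that the two forming bonds have made at the meta transition state, 28%, and that at the ortho transition state, 27%, are about the same. How evenly do the two new bonds share that progress, the quantity we call synchronicity? The synchronicity at the ortho transition state, 0.56, is smaller than that at the meta transition state, 0.82. Which new bond is in front on the ortho path? C7-C6 is further along than C2-C3 at the ortho transition state. And where do the saddle points stand along their paths? The transition state is early in both paths.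

We still have the two products at the right of the board. The reaction energy in electronic energy between the separate, relaxed molecules of the two sides at ωB97M-V/def2-TZVP//B3LYP-D3(BJ)/def2-SVP in the gas phase on the meta path, -66.2 kcal/mol, and that on the ortho path, -66.6 kcal/mol, are about the same. One line remains to be written beneath the barriers. The barrier in electronic energy above the separated molecules at B3LYP-D3(BJ)/def2-SVP in the gas phase on the meta path, 13.3 kcal/mol, is higher than that on the ortho path, 10.8 kcal/mol.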